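In `CS[C@@H]1C[C@@H:2]2[CH:1]=[CH:8][C@H:9]1[C:4](=O)[O:6]2>>O=[C:4]=[O:6].CS[C@@H]1C[CH:2]=[CH:1][CH:8]=[CH:9]1`, which bonds have to change, and what are the molecules on each side?

The bonds to be made are none between new partners, and the bonds to be broken are C9-C4 and C2-O6. As drawn, from left to right, this step is a retro-Diels-Alder loss of carbon dioxide from the bicyclic adduct of a 2-pyrone and an alkene. The reactant `CS[C@@H]1C[C@@H:2]2[CH:1]=[CH:8][C@H:9]1[C:4](=O)[O:6]2` is a bicycle with C2 and C9 as its bridgeheads, joined by three bridges of two atoms each: C1 and C8 with a double bond between them, the ester bridge of C4 and O6, and a saturated bridge of a methylene carbon and a carbon bearing the methylthio group. C2 carries one hydrogen, O6, C1 and the methylene carbon. C9 carries one hydrogen, C4, C8 and the carbon bearing the methylthio group. C4 and O6 end up in carbon dioxide `O=[C:4]=[O:6]`, where O6-C4 rises to a double bond. The other product is the six-membered ring `CS[C@H]1[CH:9]=[CH:8][CH:1]=[CH:2]C1`: C1-C2 and C9-C8 each rise to a double bond, and C8-C1 drops to a single bond.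

Nothing was optimised in a solvent model: the gas-phase geometries are kept, and the energy in such a model is computed on them as they are; all barriers rest on electronic energies from B3LYP-D3(BJ)/def2-SVP; the zero of every barrier is the reactant at its lowest located minimum. The barrier of this step is 28.4 kcal/mol in a conductor-like polarizable continuum model of acetonitrile, 28.6 kcal/mol in the SMD (solvation model based on density) continuum model of acetonitrile, a shift of +0.2 kcal/mol with the change of model. Among the steps counted for the class, 400 in all, this change of model moves the barrier by +0.3 kcal/mol in the median; +0.1 kcal/mol to +0.4 kcal/mol covers eight of ten steps; this step, itself counted, lies within that span. Turning to a further step of this class, add 0.3 kcal/mol to its barrier in the conductor-like model of acetonitrile to estimate the one in the SMD model of acetonitrile; that estimate has a margin of 0.2 kcal/mol, the farthest that the span runs from its median; the margin is as wide as the shift scatters in the class and says nothing of a model's accuracy; with 0.2 kcal/mol of margin on 0.3 kcal/mol, eight cases of ten share the sign of the shift, while its size runs from +0.1 kcal/mol to +0.4 kcal/mol. This step's barrier by the rule is 28.4 kcal/mol plus 0.3 kcal/mol, which is 28.7 kcal/mol, beside 28.6 kcal/mol computed in the SMD model of acetonitrile; the two lie 0.1 kcal/mol apart, inside the margin; had nothing been added, 0.2 kcal/mol would lie between the two. On the same geometries the more reliable ωB97M-V/def2-TZVP puts this step's gas-phase barrier 7.4 kcal/mol higher than B3LYP-D3(BJ)/def2-SVP does.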